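Which bonds change in `O=C1CC[N+:4](=[CH2:2])[N-:5]1.C[C:9](C)=[CH2:7]>>C[C:9]1(C)[N:5]2C(=O)CC[N:4]2[CH2:2][CH2:7]1`, and what barrier does this step have?

As drawn, from left to right, this step is a 1,3-dipolar cycloaddition of an azomethine imine to an alkene.

C2-C7 and N5-C9 are the two bonds that form, while C2-N4 drops to a single bond and C7-C9 drops to a single bond. The azomethine imine is a five-membered ring in which N4 and N5 are neighbours. N4 carries the positive charge and the exocyclic methylene end C2. N5 carries the negative charge and is bonded to the carbonyl carbon, and two ring methylene units link that carbonyl carbon to N4. The alkene has an unsubstituted methylene end, C7, and a second carbon, C9, that bears two methyl groups. The product holds a new five-membered ring of N4, C2, C7, C9 and N5, fused to the original ring along the nitrogen-nitrogen bond. Neither nitrogen carries a formal charge in it, C2 and C7 are adjacent ring methylene units, and C9 is a quaternary carbon bonded to N5.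

Both barriers are electronic energies in the gas phase, counted from the separated molecules, on geometries from B3LYP-D3(BJ)/def2-SVP. From B3LYP-D3(BJ)/def2-SVP to B3LYP-D3(BJ)/def2-TZVP this step's barrier goes from 3.1 kcal/mol to 8.4 kcal/mol: by +5.3 kcal/mol. The median move among 339 steps of its class computed alike is +4.9 kcal/mol; between +3.8 kcal/mol and +6.1 kcal/mol fall eight of ten moves: this step lies inside that span. For a next step computed alike expect the barrier at B3LYP-D3(BJ)/def2-TZVP within 1.2 kcal/mol of its barrier at B3LYP-D3(BJ)/def2-SVP plus the class's median: it held in eight of ten or more of these steps. With no median added, this step's two barriers, 3.1 kcal/mol and 8.4 kcal/mol, are 5.3 kcal/mol apart; the sum with the median is 8.0 kcal/mol, 0.4 kcal/mol the distance left: within the allowance. This step is one of the 339 steps counted.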